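`CN1[CH2:8][CH:2]=[C:7](Br)[CH2:3]1>>Cn1[cH:8][cH:2][c:7](Br)[cH:3]1.[H][H]`

`CN1[CH2:8][CH:2]=[CH:7][CH2:3]1>>Cn1[cH:8][cH:2][cH:7][cH:3]1.[H][H]`

Read from left to right, both reactions drawn here are of one class: each is a loss of dihydrogen from a five-membered ring (a 1,4-elimination across the ring).

The single change between the two structures is the group on C7: a bromine atom in the bromo member, a hydrogen atom in the hydrogen member. Each reactant is a five-membered ring of one nitrogen and four carbons, C8, C2, C7 and C3, with a methyl group on the nitrogen and a double bond between C2 and C7. C8 and C3 are the two ring carbons bonded to the nitrogen, and each carries a departing hydrogen, H8 on C8 and H3 on C3. In both members the H8-H3 bond forms, and the H8-C8 and C3-H3 bonds break. C2-C7 drops to a single bond, while C8-C2 and C7-C3 rise to double bonds. The varied group sits on neither carbon that gives up a hydrogen: C7 is directly bonded to C3 and lies two bonds from C8, through C2. The products are dihydrogen and a pyrrole that keeps the methyl group on nitrogen and the varied group on C7.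

The two barriers have one kind of zero: the reactant at its lowest located minimum; two barriers that lie 1.0 kcal/mol or less apart count as too close to call; the numbers compared are electronic energies in the gas phase; the geometries come from B3LYP-D3(BJ)/def2-SVP for both levels. At B3LYP-D3(BJ)/def2-SVP the calculation gives 46.7 kcal/mol for the bromo member and 45.2 kcal/mol for the hydrogen member; the gap is 1.5 kcal/mol, and the lower barrier is the hydrogen member's. For the bromo member the barrier at ωB97M-V/def2-TZVP is 49.0 kcal/mol, for the hydrogen member it is 47.4 kcal/mol: the hydrogen member has the lower one, by 1.6 kcal/mol. Between B3LYP-D3(BJ)/def2-SVP and ωB97M-V/def2-TZVP the two barriers move by +2.3 kcal/mol (the bromo member) and +2.2 kcal/mol (the hydrogen member); with its sign, as the hydrogen member's barrier less the bromo member's, the gap reads -1.5 kcal/mol and then -1.6 kcal/mol: a move of 0.1 kcal/mol. Across 213 counted pairs of 178 reactions in this class, by size, the median move is 2.7 kcal/mol for a barrier and 0.1 kcal/mol for a gap, and eight gaps of ten move by 0.3 kcal/mol or less; where the gap is called at B3LYP-D3(BJ)/def2-SVP, in 60 pairs, the order holds at ωB97M-V/def2-TZVP in 56, turns in none and is too close to call in 4; this pair is among those counted. Should a further pair of this class come up, the gap at ωB97M-V/def2-TZVP is usually found within 0.3 kcal/mol of the gap at B3LYP-D3(BJ)/def2-SVP; a barrier by itself moves by 2.7 kcal/mol in the median, at least twice as far as a gap (0.1 kcal/mol); how true either level is lies outside these numbers. The gap of this pair moves by 0.1 kcal/mol, which lies within the 0.3 kcal/mol of eight in ten; the order of the two holds, with the hydrogen member the lower at B3LYP-D3(BJ)/def2-SVP as at ωB97M-V/def2-TZVP.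

How often such an estimate holds was counted on some computed cases of the class; for further cases it may hold less often.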